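Question: for the rearrangement `[H]/N=[C:4]1/[N:5]=[N:3]C[N:6]1C>>C[N:6]1C[N:3]1[N:5]=[C:4]=N`, how high is the barrier, how long are the two reacting bonds at the saddle point, and where on the path does that saddle point lie?

On seeing the structures, the forecaster thought of a ring contraction in which a nitrogen atom shifts across a backbone of three atoms. The drawn structures show the frame. In the reactant `[H]/N=[C:4]1/[N:5]=[N:3]C[N:6]1C` a ring of five atoms holds C4, N5, N3, a methylene carbon and N6, and N6 bears a methyl group. In the product `C[N:6]1C[N:3]1[N:5]=[C:4]=N` a ring of three atoms is left, made of N6, N3 and the methylene carbon. C4 now stands outside that ring, between N5 and the nitrogen that was exocyclic from the start. The bond N6-N3 forms and the bond N6-C4 breaks, and the reacting atoms N6, C4, N5 and N3 make a ring of four atoms at the transition state.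

The forecaster reasoned that such a shift should be hard, because the lone pair on N6 would have to bridge both termini at once. It reasoned that a comfortable ring and a conjugated arrangement would be given up for a small ring with a nitrogen-nitrogen bond, and that the cumulated unit around C4 would repay only part of the cost. The forecaster expected no group on the reacting atoms to ease the climb. From the expected poor stability of the product, the forecaster inferred that the transition state should look like the product. The breaking bond was therefore expected to be long already, and the new bond was expected to be on its way toward the single bond of the small ring.

Now the calculation, beginning with geometry. The optimised reactant has N6-C4 at 1.38 Å at the reactant end of the path, and the saddle point has N6-C4 at 1.63 Å at the transition state. The forecast of 1.98 Å for N6-C4 is 0.35 Å longer than the calculated value. The other reacting bond appears at the saddle point as N6-N3 at 1.71 Å, and the path ends with N6-N3 at 1.47 Å at the product end of the path. For this distance, the blind forecast of 1.85 Å for N6-N3 at the transition state is 0.14 Å longer than the calculated value and counts as a hit.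

Next comes the energy, and a convention is needed: what follows is electronic energy at ωB97M-V/def2-TZVP on geometries from B3LYP-D3(BJ)/def2-SVP in the gas phase wherever nothing else is named, with each barrier counted from the minimum at the reactant end of the path. The climb comes out as a barrier of 86.9 kcal/mol in electronic energy above the minimum at the reactant end of the path at ωB97M-V/def2-TZVP//B3LYP-D3(BJ)/def2-SVP in the gas phase. On its height, the blind forecast of 45.0 kcal/mol for the barrier in electronic energy above the minimum at the reactant end of the path at ωB97M-V/def2-TZVP//B3LYP-D3(BJ)/def2-SVP in the gas phase lies 41.9 kcal/mol under the calculated value. The two minima are linked by a reaction energy in electronic energy between the minima at the two ends of the path at ωB97M-V/def2-TZVP//B3LYP-D3(BJ)/def2-SVP in the gas phase that comes to 50.0 kcal/mol.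

What remains is the place of the saddle point along the path. For the quantities used here, the bond orders are of Wiberg's kind, in the IAO basis and the charges are IAO charges, at B3LYP-D3(BJ)/def2-SVP. The computed structure shows N6-N3 with a bond order of 0.69 at the transition state and N6-C4 with a bond order of 0.69. Counted as progress, N6-N3 has made 72% of its change in bond order, while N6-C4 has made 39% of its change in bond order. Over both bonds, the two forming and breaking bonds have made 55% of their change in bond order on average. The blind forecast that the transition state would be late does not hold: this is a central transition state.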